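Student: Which bonds have to be made and broken in `Fc1ccc([N:6]=[N+:5]=[N-:8])cc1.C[C:9]([N+](=O)[O-])=[CH2:3]>>C[C@:9]1([N+](=O)[O-])[N:6](c2ccc(F)cc2)[N:5]=[N:8][CH2:3]1`?

Tutor: Two bonds have to be made, N6-C9 and N8-C3, and each joins one molecule to the other. As drawn, from left to right, this step is a 1,3-dipolar cycloaddition of an azide to an alkene. On the left stands the azide `Fc1ccc([N:6]=[N+:5]=[N-:8])cc1`, a chain of three nitrogens, N6, N5 and N8, with N6 attached to a benzene ring that carries fluorine para to it. As drawn, N5 has the formal positive charge of the chain and N8 its formal negative charge. Beside it stands the alkene `C[C:9]([N+](=O)[O-])=[CH2:3]`, whose double bond joins C9 to C3: C9 bears a methyl group and a nitro group, and C3 is a methylene end. No atom leaves either molecule, and no link between two atoms is cut outright. What is given up lies in the multiple bonds: C9-C3 drops to a single bond, and N6-N5 drops to a single bond. On the right stands `C[C@:9]1([N+](=O)[O-])[N:6](c2ccc(F)cc2)[N:5]=[N:8][CH2:3]1`, one molecule with a five-membered ring made of N6, N5, N8, C3 and C9. In that ring, N5 and N8 share a double bond and carry no formal charge. N6 now has three neighbours: N5, C9 and the fluorinated benzene ring. C9 holds four different groups, the methyl group, the nitro group, N6 and C3, and is drawn with one defined configuration.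

The geometries come from B3LYP-D3(BJ)/def2-SVP and stay the same at both levels; the energies are electronic, in the gas phase; each reaction energy is taken between the separate, relaxed molecules of the two sides. From B3LYP-D3(BJ)/def2-SVP to ωB97M-V/def2-TZVP this step's reaction energy goes from -26.6 kcal/mol to -29.7 kcal/mol; the shift is -3.1 kcal/mol. Over 636 counted steps of this class, the same change of level shifts the reaction energy by -2.8 kcal/mol in the median, by -3.9 kcal/mol to -1.6 kcal/mol in eight of ten; this step, one of those counted, lies inside that span. For a further step of this class, the reaction energy at ωB97M-V/def2-TZVP is estimated as the one at B3LYP-D3(BJ)/def2-SVP less 2.8 kcal/mol, with a margin of 1.2 kcal/mol (how far the span above reaches from its median); the margin is on the shift between the two levels alone, not on how accurate either level is. On this step: -26.6 kcal/mol less 2.8 kcal/mol gives -29.4 kcal/mol; the calculation at ωB97M-V/def2-TZVP has -29.7 kcal/mol, 0.3 kcal/mol away, inside the margin.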